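`CC[N:8]=[N+:9]=[N-:2].C[C:6]#[C:5]c1ncco1`

The ring in which the bonds change holds five atoms: N8, N9 and N2 of the azide, C6 and C5 of the alkyne. For the ethyl member the reaction is drawn as `CC[N:8]=[N+:9]=[N-:2].C[C:6]#[C:5]c1ncco1>>CC[n:8]1[n:9][n:2][c:5](-c2ncco2)[c:6]1C`. Two bonds form, N8-C6 and N2-C5, and the five atoms end up as the ring of a triazole, with the methyl group on C6 and the oxazole ring on C5. The vinyl member is the same reaction with one group swapped: `C=C[N:8]=[N+:9]=[N-:2].C[C:6]#[C:5]c1ncco1>>C=C[n:8]1[n:9][n:2][c:5](-c2ncco2)[c:6]1C`. The alkyne `CC#Cc1ncco1` stays as it is in both. The group that differs stands directly on N8, and N8 is one of the atoms that takes on a new bond: ethyl azide `CCN=[N+]=[N-]` in one member, vinyl azide `C=CN=[N+]=[N-]` in the other.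

What does that swap do to the barrier? Does it touch the bond closing at N8, the bond closing at N2 at the other end of the azide, or both? How do the charges on the reacting atoms respond, and where does each member end up?

As for the energies, energies are given in electronic energy at ωB97M-V/def2-TZVP//B3LYP-D3(BJ)/def2-SVP in the gas phase, unless something else is named, and a barrier is counted from the complex of the two partners. In the calculation, going from the vinyl member to the ethyl member lowers the barrier in electronic energy above the complex of the two partners at ωB97M-V/def2-TZVP//B3LYP-D3(BJ)/def2-SVP in the gas phase by 2.2 kcal/mol, from 26.4 kcal/mol to 24.2 kcal/mol.

Now the two transition states. For what comes next, bond orders are Wiberg bond orders in the IAO basis and charges are IAO charges, at B3LYP-D3(BJ)/def2-SVP. The group stands on N8. The bond to look at is N8-C6, with its partner N2-C5 beside it. How far has each come in each member? The calculation finds that N8-C6 and N2-C5 are about equally far along at the transition state of the ethyl member, and at the transition state of the vinyl member, N2-C5 and N8-C6 are about equally far along. Set side by side, the two members are about the same in the share of its change in bond order that N8-C6 has made, the share of its change in bond order that N2-C5 has made and the charge on C5, all at the transition state. As for where on the path the saddle points lie, the transition state is early in both members.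

Next, the charges, starting at N8, the atom carrying the group that was changed. The charge on N8 at the transition state of the vinyl member, -0.18 e, is more positive than that at the transition state of the ethyl member, -0.21 e. At the other end of the azide sits N2, and the charge on N2 at the transition state of the vinyl member, -0.11 e, is more positive than that at the transition state of the ethyl member, -0.14 e. C6, the alkyne carbon that bonds to N8 in the product, comes next: the charge on C6 at the transition state of the ethyl member, 0.02 e, is more negative than that at the transition state of the vinyl member, 0.05 e.

Where does each member end up once the triazole has closed? As computed, the reaction energy in electronic energy between the minima at the two ends of the path at ωB97M-V/def2-TZVP//B3LYP-D3(BJ)/def2-SVP in the gas phase for the ethyl member, -73.7 kcal/mol, is lower than that for the vinyl member, -69.0 kcal/mol.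

A second view of the barrier comes from the method that produced the structures. That calculation has a barrier of 23.1 kcal/mol in electronic energy above the complex of the two partners at B3LYP-D3(BJ)/def2-SVP in the gas phase for the vinyl member. Beside it stands a barrier of 21.6 kcal/mol in electronic energy above the complex of the two partners at B3LYP-D3(BJ)/def2-SVP in the gas phase for the ethyl member.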